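Picture the forecaster's first glance at this drawing: `Cl[C:7]1=[CH:1][CH:5]=[CH:9]C1.CCC[CH:3]=[O:4]>>CCC[C@H:3]1[C@@H:9]2C[C@@:7](Cl)([CH:1]=[CH:5]2)[O:4]1`. The forecaster reasoned that the carbonyl group would be a weak partner for this ring closure. As drawn, from left to right, this step is a hetero-Diels-Alder reaction of a diene with a heterodienophile. Partner A is `Cl[C:7]1=[CH:1][CH:5]=[CH:9]C1`, which bears C1, C5, C7 and C9, and partner B is `CCC[CH:3]=[O:4]`, which bears C3 and O4.

Now read the drawing with me. Two bonds form, C9-C3 and C7-O4. C3-O4 drops to a single bond, C5-C1 rises to a double bond, and C1-C7 and C9-C5 each drop to a single bond. The chlorine stands on C7 and the propyl group on C3, and the ring methylene ends up as the one-carbon bridge.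

What would you make of that with structures alone? The forecaster expected a polarized step, with an electron-rich oxygen end and an electron-poor carbon end on the carbonyl. It reasoned that the carbon end would engage more strongly than the oxygen end. The forecaster expected C9-C3 to be the more advanced bond at the transition state, with C7-O4 lagging. The forecaster thought the chlorine on C7 would pull electron density and make the diene less nucleophilic. It reasoned that the propyl group on C3 would blunt the electrophilicity of the carbonyl carbon. Both effects should push the barrier up, and the forecaster argued that bringing two molecules into one ordered ring would cost entropy as well. The forecaster expected both forming bonds to be still long, with the carbon-oxygen bond the longer of them. It reasoned that the transition state should then sit near the middle of the path.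

How high is the climb? Here the level is ωB97M-V/def2-TZVP//B3LYP-D3(BJ)/def2-SVP in the gas phase, energies are told in free energy (low modes after Grimme, 1 M) and a barrier is measured from the separated molecules, save where something else is named. The calculation gives a barrier of 35.0 kcal/mol at ωB97M-V/def2-TZVP//B3LYP-D3(BJ)/def2-SVP in the gas phase, in free energy (low modes after Grimme, 1 M), above the separated molecules. The blind forecast of 34.0 kcal/mol for the barrier in free energy (low modes after Grimme, 1 M) above the separated molecules at ωB97M-V/def2-TZVP//B3LYP-D3(BJ)/def2-SVP in the gas phase proved 1.0 kcal/mol too low, which counts as a hit. Across the whole step, the same calculation places a 4.9 kcal/mol reaction energy at ωB97M-V/def2-TZVP//B3LYP-D3(BJ)/def2-SVP in the gas phase, in free energy (low modes after Grimme, 1 M), between the separate, relaxed molecules of the two sides.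

The two new bonds come next. The optimised transition state has a C9-C3 distance of 1.94 Å at the transition state. The forecast of 2.05 Å for C9-C3 proved 0.11 Å too long, which counts as a hit. Turn to the oxygen end, where the computed structure has a C7-O4 distance of 2.10 Å. The forecast of 2.35 Å for C7-O4 proved 0.25 Å too long. In the finished ring you find a C9-C3 distance of 1.57 Å at the product end of the path and a C7-O4 distance of 1.44 Å.

Next, the bond orders. The bond orders are of Wiberg's kind, in the IAO basis and the charges are IAO charges, at B3LYP-D3(BJ)/def2-SVP. The bond order of C9-C3 at the transition state, 0.52, is larger than that of C7-O4, 0.30. The carbonyl bond shows a C3-O4 bond order of 1.39 at the transition state, and the carbon chain of the ring carries a C5-C1 bond order of 1.46, a C9-C5 bond order of 1.32 and a C1-C7 bond order of 1.38. Where has the charge gone? Partner A has given up 0.25 e of charge at the transition state, and partner B has taken up 0.25 e of charge at the transition state.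

How far has each forming bond come? C9-C3 stands at 55% of its change in bond order at the transition state, and C7-O4 stands at 33% of its change in bond order. C9-C3 is further along than C7-O4 at the transition state. On average the two forming bonds stand at 44% of their change in bond order at the transition state. The blind forecast that the transition state would be central holds: this is a central transition state.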